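A: What stays the same in both reactions is the core: a three-membered carbon ring, drawn intact on both sides. One ring carbon carries a sulfur atom, and that sulfur is bonded to a silicon atom and a hydrogen. Here is the 3-chlorophenyl member: `Clc1cccc(C2([S@@H+:5][SiH2-:2])CC2)c1>>Clc1cccc(C2([S:5][SiH3:2])CC2)c1`. The tert-butyl reactant is `CC(C)(C)C1([SH+][SiH2-])CC1`.

B: What do the drawings say happens?

A: In each reactant, S5 carries a formal positive charge and Si2 a formal negative one. H5 moves between them: Si2-H5 forms and S5-H5 breaks. The product is drawn without formal charges.

B: And what was changed?

A: One group. It stands on the ring carbon bonded to S5, with 3-chlorophenyl in one reaction and tert-butyl in the other. That ring carbon is bonded to a reacting atom, and its own bonds stay as drawn.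

B: Then three questions. Does the barrier differ between the two? By how much? What do the transition states look like?

A: Take the barrier now. Energies are given in electronic energy at ωB97M-V/def2-TZVP//B3LYP-D3(BJ)/def2-SVP in the gas phase and a barrier is counted from the reactant at its lowest located minimum, unless something else is named. In the calculation, going from the tert-butyl member to the 3-chlorophenyl member lowers the barrier in electronic energy above the reactant at its lowest located minimum at ωB97M-V/def2-TZVP//B3LYP-D3(BJ)/def2-SVP in the gas phase by 2.2 kcal/mol, from 21.8 kcal/mol to 19.6 kcal/mol.

B: On to the transition states. The ring carbon is bonded to S5. The bond to ask about is S5-H5, then Si2-H5.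

A: By bond order is meant the Wiberg bond order in the IAO basis, by charge the IAO charge, at B3LYP-D3(BJ)/def2-SVP. Side by side, the two members are about the same in the Si2-H5 distance, the S5-H5 distance, the charge on Si2 and the charge on H5, all at the transition state.

B: Within each member, how does S5-H5 stand against Si2-H5?

A: Si2-H5 and S5-H5 are about equally far along at the transition state of the tert-butyl member, and Si2-H5 and S5-H5 are about equally far along at the transition state of the 3-chlorophenyl member.

B: Where does the saddle point lie along the path?

A: The transition state is central in both members.

B: That list left out S5, the reacting atom closest to the group. What charge does it carry there?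

A: The optimised tert-butyl structure has -0.03 e on S5 at the transition state of the tert-butyl member, and the 3-chlorophenyl structure has -0.01 e on S5 at the transition state of the 3-chlorophenyl member.

B: Where does the step end?

A: At the neutral product, with the former H5 on Si2 in both reactions. Comparing the two ends, the reaction energy in electronic energy between the reactant and the product, each at its lowest located minimum at ωB97M-V/def2-TZVP//B3LYP-D3(BJ)/def2-SVP in the gas phase for the 3-chlorophenyl member, -45.5 kcal/mol, is lower than that for the tert-butyl member, -43.4 kcal/mol.

B: And the barrier from the geometry method alone?

A: There, the barrier in electronic energy above the reactant at its lowest located minimum at B3LYP-D3(BJ)/def2-SVP in the gas phase for the 3-chlorophenyl member, 15.1 kcal/mol, is lower than that for the tert-butyl member, 17.5 kcal/mol.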